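`Fc1c(F)c(F)c([N+:4](=[CH2:3])[CH-:6]/[CH:2]=[CH:10]\[CH3:5])c(F)c1F`

H5-C3 forms in `Fc1c(F)c(F)c([N+:4](=[CH2:3])[CH-:6]/[CH:2]=[CH:10]\[CH3:5])c(F)c1F>>Fc1c(F)c(F)c([N:4]([CH3:3])/[CH:6]=[CH:2]\[CH:10]=[CH2:5])c(F)c1F`. H5-C5 breaks in the same step. As drawn, from left to right, this step is a [1,6] shift of hydrogen from a methyl group, cis to the dipole on the far carbon of the vinyl group, to the methylene end of a vinyl azomethine ylide, giving an N-methyl-1-aminodiene.

Read the left side of the drawing atom by atom. C5 is the methyl carbon at the end of the chain, and C3 is the methylene carbon doubly bonded to N4, which carries the formal positive charge. C6, with the formal negative charge, is also bonded to N4, and N4 holds a benzene ring with five fluorine atoms as well. Between C6 and C5 stand C2 and C10, and the double bond C10-C2 keeps C5 and C6 on the same side. The ring and its fluorine atoms are drawn alike on both sides. Moving the hydrogen rewrites the rest of the chain: C5-C10 rises to a double bond, C10-C2 drops to a single bond, C2-C6 rises to a double bond and N4-C3 drops to a single bond.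

Throughout, charges are IAO charges and bond orders are Wiberg bond orders in the IAO basis, at B3LYP-D3(BJ)/def2-SVP. Three questions come straight from the drawing. How long are the two bonds to H5 on the way across, how far has each come, and does H5 carry a changing charge as it moves?

The hydrogen sits on C5 with an H5-C5 distance of 1.12 Å at the reactant end of the path, and C3 holds it with an H5-C3 distance of 1.10 Å at the product end of the path. What about the structure in between? It has a single imaginary frequency of 620i cm-1 and H5-C3 at 1.61 Å and H5-C5 at 1.23 Å at the transition state. Which bond does the motion across that point stretch? Of the stretching of the two forming and breaking bonds in the imaginary mode, H5-C3 makes up 72%.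

Now the progress of the two bonds. The calculation finds a bond order of 0.28 for H5-C3 at the transition state and a bond order of 0.66 for H5-C5. H5-C3 has made 25% of its change in bond order, and H5-C5 has made 26% of its change in bond order. H5-C5 and H5-C3 are about equally far along at the transition state. This is an early transition state. Along the path the bonds change in one stage.

What of the other bonds in the chain? The same structure has a bond order of 1.24 for C5-C10 at the transition state and a bond order of 1.39 for C2-C6. Beside these stand a bond order of 1.51 for C10-C2 and a bond order of 1.22 for N4-C3.

And the charge on the travelling hydrogen? The computed values are H5 with a charge of 0.13 e at the reactant end of the path and H5 with a charge of 0.13 e at the transition state.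

How high is the barrier? Energies are given in free energy (harmonic, 1 atm) at ωB97M-V/def2-TZVP//B3LYP-D3(BJ)/def2-SVP in the gas phase and a barrier is counted from the minimum at the reactant end of the path, unless something else is named. In the calculation, level after level on the same structures (the saddle point and the minima on both sides, from B3LYP-D3(BJ)/def2-SVP), the barrier in free energy (harmonic, 1 atm) above the minimum at the reactant end of the path in the gas phase reads 1.4 kcal/mol at B3LYP-D3(BJ)/def2-SVP, 1.3 kcal/mol at B3LYP-D3(BJ)/6-31G(d), 0.3 kcal/mol at PBE0-D3(BJ)/def2-SVP, 1.9 kcal/mol at ωB97X-D/def2-SVP and 4.0 kcal/mol at ωB97M-V/def2-TZVP.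

Does a continuum solvent move it? As one case, at B3LYP-D3(BJ)/def2-SVP, in electronic energy, the SMD (solvation model based on density) continuum model of acetonitrile in place of the gas phase moves the barrier, counted from the reactant at its lowest located minimum, by 0.3 kcal/mol: the two values count as about the same.

Where does the step end? The calculation arrives at a -30.8 kcal/mol reaction energy in free energy (harmonic, 1 atm) between the minima at the two ends of the path at ωB97M-V/def2-TZVP//B3LYP-D3(BJ)/def2-SVP in the gas phase.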